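Start with the groups on the reacting atoms, and read them off the reaction as drawn: `N#Cc1cccc(-[c:11]2[n:10][n:3][cH:5][n:1][n:7]2)c1.CO[C:4]#[CH:6]>>CO[C:4]1=[CH:6][C@:11]2(c3cccc(C#N)c3)[N:10]=[N:3][C@H:5]1[N:1]=[N:7]2`. As drawn, from left to right, this step is a Diels-Alder reaction of an azine with an alkyne. What do you see in the azine, `N#Cc1cccc(-[c:11]2[n:10][n:3][cH:5][n:1][n:7]2)c1`? You see a six-membered ring of two carbons and four nitrogens, in the order C11, N10, N3, C5, N1, N7. C11 bears a phenyl ring, and that phenyl ring carries a cyano group meta to the link. C5, across the ring from C11, bears a hydrogen. Each of these carbons has two ring nitrogens as neighbours: N7 and N10 on C11, N1 and N3 on C5. And the alkyne, `[CH:6]#[C:4]OC`? C4 bears a methoxy group through its oxygen, C6 bears a hydrogen, and a triple bond joins the two. Which end goes where? As drawn, the hydrogen-bearing C6 bonds to the aryl-bearing C11, and the methoxy-bearing C4 bonds to C5, so C11-C6 and C5-C4 are the two new bonds. What else changes? C6-C4 goes from a triple to a double bond. In the azine ring, C11-N7, C11-N10, N1-C5 and N3-C5 each drop to a single bond, while N7-N1 and N10-N3 each rise to a double bond. What do you get? The product, `CO[C:4]1=[CH:6][C@:11]2(c3cccc(C#N)c3)[N:10]=[N:3][C@H:5]1[N:1]=[N:7]2`, is a bicycle with C11 and C5 as bridgeheads, joined by three bridges of two atoms each, and each bridgehead now carries four single bonds. Barriers from the separated molecules, in electronic energy, in the gas phase, on geometries optimised at B3LYP-D3(BJ)/def2-SVP. This step's barrier reads 12.5 kcal/mol at B3LYP-D3(BJ)/def2-SVP and 15.6 kcal/mol at ωB97M-V/def2-TZVP, a move by +3.1 kcal/mol. The median move among 182 steps of its class computed alike is +4.5 kcal/mol; eight of ten of those steps lie between +3.6 kcal/mol and +5.9 kcal/mol: this step lies under the lower end of that span. For a next step computed alike, put the ωB97M-V/def2-TZVP barrier at the B3LYP-D3(BJ)/def2-SVP barrier plus the class's median, allowance 1.4 kcal/mol: among the steps counted the allowance covered eight of ten or more. Left as they are, this step's two barriers are 3.1 kcal/mol apart; once the median is added the distance is 1.4 kcal/mol (the sum: 17.0 kcal/mol): within the allowance; the allowance is the greater distance from the median to an end of the span, so a step past the end nearer the median may still lie within it. The 182 steps counted do not include this step.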